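On seeing the two structures, the forecaster thought of a ring closure between a cumulated carbonyl compound and an alkene, giving a four-membered cyclic ketone. As drawn, `O=[C:1]=[CH:2]F.CO[C:8](OC)=[CH2:5]>>CO[C:8]1(OC)[C@@H:2](F)[C:1](=O)[CH2:5]1` joins two molecules through two new carbon-carbon bonds: C1-C5 forms, and C2-C8 forms. C1 is the carbonyl carbon, C2 bears the fluorine, C5 is the methylene end of the alkene, and C8 bears both methoxy groups.

The forecaster reasoned that the two methoxy groups on C8 would make C5 strongly nucleophilic, and that C8 would carry the positive charge in any polarised arrangement. It reasoned that the fluorine on C2 would draw electron density away and make C1 the better electrophile, and that the carbonyl oxygen would take up the negative charge. The forecaster concluded that C1-C5 should be substantially developed at the saddle point, while C2-C8 should still be long. The forecaster argued that the two molecules were electronically well paired, so the barrier should be low. It expected the saddle point to sit early on the path, with the second bond still far from made.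

For what follows the two molecules need names: partner A is `O=[C:1]=[CH:2]F`, which bears C1 and C2, and partner B is `[CH2:5]=[C:8](OC)OC`, which bears C5 and C8. The geometry of the saddle point comes ahead of any energy. For the bond to the carbonyl carbon, the optimised structure has a C1-C5 distance of 2.10 Å at the transition state, against a C1-C5 distance of 1.54 Å at the product end of the path. On that length, the blind forecast of 1.90 Å for C1-C5 at the transition state was 0.20 Å too short. The other contact, between the fluorine-bearing carbon and the carbon with the two methoxy groups, appears as a C2-C8 distance of 2.93 Å, and the path ends with a C2-C8 distance of 1.58 Å at the product end of the path. The blind forecast of 2.70 Å for C2-C8 at the transition state was 0.23 Å too short.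

How far each bond has come is a question of bond orders, and a convention is needed for them: the bond orders are of Wiberg's kind, in the IAO basis and the charges are IAO charges, at B3LYP-D3(BJ)/def2-SVP. By this count C1-C5 has covered 34% of the way to its product bond order at the transition state, and C2-C8 has covered 2% of the way to its product bond order. The two other bonds that change appear as C2-C1 with a bond order of 1.61 and C5-C8 with a bond order of 1.40. The calculation also records a shift of charge between the molecules: partner B has given up 0.33 e of charge at the transition state. The frontier orbitals of the separate molecules can be set beside this, since the gap from the HOMO of partner A to the LUMO of partner B at B3LYP-D3(BJ)/def2-SVP, 8.1 eV, is larger than the gap from the HOMO of partner B to the LUMO of partner A at B3LYP-D3(BJ)/def2-SVP, 3.4 eV. Regarding the place of the saddle point on the path, the blind forecast that the transition state would be early holds: the transition state is early.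

The energies come next, and their convention is this: unless something else is named, an energy here is an electronic energy at ωB97M-V/def2-TZVP on geometries from B3LYP-D3(BJ)/def2-SVP in the gas phase, and a barrier is counted from the separated molecules. Between the two sides of the equation the calculation finds a reaction energy in electronic energy between the separate, relaxed molecules of the two sides at ωB97M-V/def2-TZVP//B3LYP-D3(BJ)/def2-SVP in the gas phase that comes to -39.7 kcal/mol. The height of the saddle point can be split into parts at the level of the geometry, where the 13.2 kcal/mol of electronic energy to distort partner A, the 3.5 kcal/mol of electronic energy to distort partner B and the electronic interaction energy of -23.6 kcal/mol between them add up to the barrier of -6.9 kcal/mol in electronic energy above the separated molecules at B3LYP-D3(BJ)/def2-SVP in the gas phase. With the energy of the reference method, the same saddle point has a barrier of -1.6 kcal/mol in electronic energy above the separated molecules at ωB97M-V/def2-TZVP//B3LYP-D3(BJ)/def2-SVP in the gas phase. For this last quantity, the blind forecast of 8.0 kcal/mol for the barrier in electronic energy above the separated molecules at ωB97M-V/def2-TZVP//B3LYP-D3(BJ)/def2-SVP in the gas phase was 9.6 kcal/mol too high.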